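Notes to self on the ring contraction `C[C:3]1=C[CH:6]=[CH:4][C:5]1=O>>C[C:3]1=C[CH:6]1[CH:4]=[C:5]=O`.

Start from the drawing. The reactant `C[C:3]1=C[CH:6]=[CH:4][C:5]1=O` is a five-membered ring. C3 carries the methyl group and is double-bonded to the unlabelled ring carbon next to it. C5 is the carbonyl carbon, and in the ring it is joined to C3 on one side and to C4 on the other. C4 and C6 share a double bond as drawn, and C6 is also joined to that unlabelled carbon. In the product `C[C:3]1=C[CH:6]1[CH:4]=[C:5]=O` the ring has three members: C3, C6 and the unlabelled carbon. C6 now carries a side chain made of C4 and C5, with the oxygen at its end.

The bonds, then. C3-C6 forms. C5-C3 breaks. C5-C4 rises to a double bond. C4-C6 drops to a single bond. At the transition state the reacting atoms C3, C5, C4 and C6 make a ring of four atoms.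

What would one say from the structures alone? The forecaster reasoned that the dienone ring is destabilised by its closed pi system, so that giving it up should cost the molecule nothing worth counting. It reasoned that the product trades a carbonyl and two alkenes for a three-membered ring and a ketene, so the step should be uphill. From that the forecaster inferred that the transition state should look like the product, with the ketene part expected to be close to linear. The forecaster thought C5-C3 would stretch first, and that C3 would swing over to C6 only afterwards. It expected both changes to pass through one transition state in a single stage. The barrier was expected to be of the kind that contractions to such small rings demand.

Conventions before any numbers: energies are given in electronic energy at B3LYP-D3(BJ)/def2-SVP in the gas phase, unless something else is named, and a barrier is counted from the minimum at the reactant end of the path. Also, the bond orders are of Wiberg's kind, in the IAO basis.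

Now walk the path from the reactant end, watching the two bonds at C3. What to look at is the distance from C3 across the ring to C6 and the bond from C3 to the carbonyl carbon: 24% into the stretch of the path in which the bonds change, the electronic energy at B3LYP-D3(BJ)/def2-SVP in the gas phase stands at 41.8 kcal/mol above the minimum at the reactant end of the path; C3-C6 is 2.11 Å long (bond order 0.09), C5-C3 is 1.84 Å long (0.75).

Next, the top. For the climb the calculation gives a barrier of 80.2 kcal/mol in electronic energy above the minimum at the reactant end of the path at B3LYP-D3(BJ)/def2-SVP in the gas phase. A single point on the same geometry returns a barrier of 80.8 kcal/mol in electronic energy above the minimum at the reactant end of the path at ωB97M-V/def2-TZVP//B3LYP-D3(BJ)/def2-SVP in the gas phase. Height of the climb: the blind forecast of 48.0 kcal/mol for the barrier in electronic energy above the minimum at the reactant end of the path at B3LYP-D3(BJ)/def2-SVP in the gas phase lies 32.2 kcal/mol under the calculated value.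

Where does the top sit along the bond changes? The transition state lies at 67% of the stretch of the path in which the bonds change. On that placement, the blind forecast that the transition state would be late holds: judged by how far the bond changes have come, the transition state is late.

How do the two bonds at C3 share the path? C5-C3 reaches half of its change at 52% of the stretch of the path in which the bonds change, and C3-C6 reaches half of its change at 60% of that stretch. As for the sequence, the blind forecast that C5-C3 would change before C3-C6 along the path has the numbers leaning in its favour: they put C5-C3 ahead, though not by enough on every measure for a firm call. The forecast that the path would run in one stage holds: along the path the bonds change in one stage.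

Finally the product end, where the thing to check is the new three-membered ring and the gap to the departed carbonyl carbon: 96% into the stretch of the path in which the bonds change, the electronic energy at B3LYP-D3(BJ)/def2-SVP in the gas phase stands at 64.9 kcal/mol above the minimum at the reactant end of the path; C3-C6 is 1.61 Å long (bond order 0.86), C5-C3 is 2.45 Å long (0.04).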